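`C/[N:2]=[CH:1]/[CH:5]=[C:6](/c1cccc(F)c1)[CH3:7]`

Which groups sit next to the reacting atoms? N2 carries a methyl group and is double-bonded to C1. C1 is joined to C5, C5 is double-bonded to C6, and C6 bears the meta-fluorophenyl ring and the methyl carbon C7, which holds H7.

What changes? In full, the reaction is `C/[N:2]=[CH:1]/[CH:5]=[C:6](/c1cccc(F)c1)[CH3:7]>>C[NH:2]/[CH:1]=[CH:5]\[C:6](c1cccc(F)c1)=[CH2:7]`. The H7-C7 bond breaks and the H7-N2 bond forms. C1-N2 drops to a single bond, C5-C1 rises to a double bond, C6-C5 drops to a single bond, and C7-C6 rises to a double bond.

The step drawn here, read from left to right, is a [1,5] sigmatropic shift of hydrogen from a methyl group, cis to the imine carbon and facing the lone pair of nitrogen, to the nitrogen of a 1-azadiene, giving a dienamine.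

How hard should this be? The forecaster mistook the bond to hydrogen on the methyl group, which is allylic, for an unactivated one, and reasoned that it would be costly to break. The forecaster argued that the nitrogen terminus would be a better hydrogen acceptor than a carbon one, and that its lone pair and electronegativity would help. The aryl group on C6 would add some delocalization on the way over, and the meta fluorine should matter little. The forecaster expected the chain to have to fold first, and it reasoned that this fold would add to a barrier counted from the lowest minimum.

And the balance of the step? The forecaster thought that trading the imine for an enamine would cost energy, and it reasoned that losing alkene substitution would cost further energy. Conjugation of the enamine nitrogen into the diene should recover part of that; the forecaster mistakenly extended this conjugation into the aryl, which is only cross-conjugated. The product should therefore end above the reactant.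

How high is the barrier? Energies are given in electronic energy at ωB97M-V/def2-TZVP//B3LYP-D3(BJ)/def2-SVP in the gas phase and a barrier is counted from the reactant at its lowest located minimum, unless something else is named. The calculation finds a barrier of 29.5 kcal/mol in electronic energy above the reactant at its lowest located minimum at ωB97M-V/def2-TZVP//B3LYP-D3(BJ)/def2-SVP in the gas phase.

The blind forecast of 34.0 kcal/mol for the barrier in electronic energy above the reactant at its lowest located minimum at ωB97M-V/def2-TZVP//B3LYP-D3(BJ)/def2-SVP in the gas phase turned out 4.5 kcal/mol too high.

What does the barrier become in other kinds of energy? With the zero-point term, the step has a barrier of 26.7 kcal/mol in electronic energy with zero-point energy above the reactant at its lowest located minimum at ωB97M-V/def2-TZVP//B3LYP-D3(BJ)/def2-SVP in the gas phase. The enthalpy of activation is the enthalpy of the saddle point minus that of the reactant: the electronic energy difference corrected for zero-point and thermal energy, before any entropy term enters. On that footing the step shows a barrier of 26.1 kcal/mol in enthalpy above the reactant at its lowest located minimum at ωB97M-V/def2-TZVP//B3LYP-D3(BJ)/def2-SVP in the gas phase. Harmonic free energy comes to a barrier of 27.5 kcal/mol in free energy (harmonic, 1 atm) above the reactant at its lowest located minimum at ωB97M-V/def2-TZVP//B3LYP-D3(BJ)/def2-SVP in the gas phase. Low modes treated after Grimme give a barrier of 27.4 kcal/mol in free energy (low modes after Grimme, 1 atm) above the reactant at its lowest located minimum at ωB97M-V/def2-TZVP//B3LYP-D3(BJ)/def2-SVP in the gas phase. A change of standard state gives a barrier of 27.5 kcal/mol in free energy (harmonic, 1 M) above the reactant at its lowest located minimum at ωB97M-V/def2-TZVP//B3LYP-D3(BJ)/def2-SVP in the gas phase and a barrier of 27.4 kcal/mol in free energy (low modes after Grimme, 1 M) above the reactant at its lowest located minimum at ωB97M-V/def2-TZVP//B3LYP-D3(BJ)/def2-SVP in the gas phase.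

From where is the count made? Up to here the zero has been the reactant at its lowest located minimum. The minimum at the reactant end of the path is a starting point of its own, and from it the calculation gives a barrier of 27.7 kcal/mol in electronic energy above the minimum at the reactant end of the path at ωB97M-V/def2-TZVP//B3LYP-D3(BJ)/def2-SVP in the gas phase.

Where does the step lead?

The step has a reaction energy that comes to 4.3 kcal/mol in electronic energy between the reactant and the product, each at its lowest located minimum at ωB97M-V/def2-TZVP//B3LYP-D3(BJ)/def2-SVP in the gas phase.

The blind forecast of 5.0 kcal/mol for the reaction energy in electronic energy between the reactant and the product, each at its lowest located minimum at ωB97M-V/def2-TZVP//B3LYP-D3(BJ)/def2-SVP in the gas phase turned out 0.7 kcal/mol too high, which counts as a hit.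

The path has a reaction energy that comes to 2.1 kcal/mol in electronic energy between the minima at the two ends of the path at ωB97M-V/def2-TZVP//B3LYP-D3(BJ)/def2-SVP in the gas phase.

The path shows a reaction energy that comes to 2.5 kcal/mol in electronic energy between the minima at the two ends of the path at B3LYP-D3(BJ)/def2-SVP in the gas phase.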